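In `C/[N+:2]([CH2-:1])=[CH:3]\[C:7](C)=O.C[C:8]#[C:5]Br>>C[N:2]1[CH2:1][C:5](Br)=[C:8](C)[C@H:3]1[C:7](C)=O`, no bond has to be broken outright and two have to be made, C3-C8 and C1-C5. The partner `[CH2-:1]/[N+:2](C)=[CH:3]/[C:7](C)=O` supplies a three-atom unit: C1, N2 and C3. C1 is a methylene end with a formal negative charge. N2 bears a methyl group and a formal positive charge, and a double bond joins it to C3. C3 carries one hydrogen and the acetyl group, whose carbonyl carbon is C7. The other partner, the alkyne `C[C:8]#[C:5]Br`, supplies two atoms, C8 and C5, joined by a triple bond: C8 bears a methyl group and C5 bears the bromine. Three atoms from one side and two from the other are enough to close a ring of five. The alkyne has two different ends, and the labels fix the pairing in this step: the methylene end C1 meets the bromine-bearing C5, and C3 meets the methyl-bearing C8.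

The product `C[C:7](=O)[C@@H:3]1[C:8](C)=[C:5](Br)[CH2:1][N:2]1C` shows what each atom has become. Its ring runs from N2 through C1, C5, C8 and C3 and back to N2. C8-C5, a triple bond in the alkyne, drops to a double bond, which now lies inside the ring, with the bromine still on C5 and the methyl group still on C8. C1 is now a ring methylene between N2 and C5. N2 is a neutral amine nitrogen with three single bonds, one of them to its methyl group. The double bond that joined the nitrogen to C3 is gone from the drawing, and both formal charges of the reactant have disappeared. C3, now bound to N2, C8, C7 and one hydrogen, is a stereocentre, drawn as one configuration. The acetyl group stays on C3, with its carbon-oxygen double bond drawn as before. The two new bonds belong to the same step, and in its transition state the acetyl carbonyl group is s-cis to the reacting N2-C3 double bond. How high is the barrier to that transition state?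

Energies are electronic, at B3LYP-D3(BJ)/def2-SVP; the barrier is counted from the complex of the two partners; each number in a solvent rests on single points at the gas-phase geometries and is set against the gas phase; 0.5 kcal/mol or less counts as about the same. For this step the calculation finds a barrier of 9.3 kcal/mol in the gas phase. Acetonitrile raises the barrier by 0.6 kcal/mol in the conductor-like model and lowers it by 0.2 kcal/mol in SMD: the second counts as about the same as in the gas phase. Toluene raises the barrier by 0.3 kcal/mol in the conductor-like model and lowers it by 0.4 kcal/mol in SMD: both count as about the same as in the gas phase. Acetonitrile and toluene leave the barrier about where the other does, 0.3 kcal/mol apart, both in the conductor-like model. Charges are IAO charges. The labelled atoms are C1, the methylene end; N2, the nitrogen; C3, the carbon bearing the acetyl group; C7, the carbonyl carbon of that group; and C5 and C8, the two alkyne carbons; at them C3-C8 and C1-C5 form and C8-C5 drops to a double bond. Signs aside, the labelled atoms bear about as much charge at the transition state as at the reactant end of the path. In every 100 steps computed alike whose labelled atoms bear about as much charge, signs aside, at the transition state, acetonitrile in the conductor-like model lowers the barrier in 54, raises it in 13 and leaves it about the same in 33: this step belongs to the 13 with the higher barrier; in SMD acetonitrile leaves this step's barrier about the same.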